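How much does the barrier of this step depend on the kind of calculation, and what do I allow for a next step of its kind?

Begin with the groups on and next to the reacting atoms, as drawn in `C[C:1](OC[C:5](N)([OH:9])[CH3:2])=[O:7]>>C[C:1](OC[C:5](N)=[O:9])([OH:7])[CH3:2]`. In this step, as in every member of its class, a carbon-carbon bond forms, a hydrogen-oxygen bond forms, a carbon-carbon bond breaks, a hydrogen-oxygen bond breaks, a carbon-oxygen single bond becomes a double bond and a carbon-oxygen double bond becomes a single bond; the members are steps that start from one molecule, all from two public data sets and recomputed here. The sorting looks at the changing bonds and at which of them share an atom, at nothing beyond in the molecule; the members hold up to 10 non-hydrogen atoms.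

The reactant is an acetate ester whose alcohol part is a methylene group joined to C5. C5 carries that methylene group, an amino group, the hydroxyl group O9-H9 and the methyl carbon C2. C1 is the ester carbonyl carbon: it bears a methyl group, the double-bonded O7 and the ester oxygen, and this oxygen and the methylene group link C1 to C5. The methyl carbon C2 changes carbons: C5-C2 breaks and C2-C1 forms. H9 passes between the two oxygens: O9-H9 breaks and O7-H9 forms. C5-O9 rises to a double bond, and C1-O7 drops to a single bond. At the saddle point the reacting atoms C1, C2, C5, O9, H9 and O7 form a ring of six atoms. The product is new at both ends: C5 is now the carbonyl carbon of a primary amide, and C1 bears two methyl groups and the hydroxyl group O7-H9 beside the oxygen that links it to the methylene group.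

Geometries from B3LYP-D3(BJ)/def2-SVP; on them electronic energies in the gas phase, barriers from the minimum at the reactant end of the path. This step's barrier is 72.5 kcal/mol at M06-2X/def2-TZVP and 72.9 kcal/mol at ωB97M-V/def2-TZVP: it moves by +0.4 kcal/mol. Over 178 steps of the class, computed alike, that change has a median of +0.4 kcal/mol; its middle eight tenths run from -0.5 kcal/mol to +2.2 kcal/mol: this step lies inside that span. In the median the class hardly moves, by +0.4 kcal/mol: what matters is the allowance; the barrier at ωB97M-V/def2-TZVP of a next step computed alike is estimated by its barrier at M06-2X/def2-TZVP with the class's median added, give or take 1.8 kcal/mol: in the class itself that held for eight of ten or more of the steps. For this step the sum of 72.5 kcal/mol and the median is 72.9 kcal/mol; the barrier at ωB97M-V/def2-TZVP is 72.9 kcal/mol, 0.0 kcal/mol away, within the allowance; without the median the distance is 0.4 kcal/mol. This step is one of the 178 steps counted.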